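Which bonds change in the step `C1CO[B:8]([CH2:2][CH:6]=[CH2:3])O1.[CH2:1]=[O:4]>>C1CO[B:8]([O:4][CH2:1][CH2:3][CH:6]=[CH2:2])O1`, and how high is its barrier?

At the transition state the reacting atoms form a ring of six atoms, a boat, and they run in this sequence around it: B8, C2, C6, C3, C1, O4. The structures show where each of these atoms comes from. In the reactant `[CH2:3]=[CH:6][CH2:2][B:8]1OCCO1`, boron B8 belongs to a five-membered ring, in which two oxygen atoms are linked by a two-carbon bridge, and it carries the allyl chain as its third substituent. In that chain C2 is the methylene carbon on boron, C6 is the middle carbon, and C3 is the terminal carbon of the double bond. The partner `[CH2:1]=[O:4]` brings a carbon-oxygen double bond, with C1 as its carbon and O4 as its oxygen.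

Comparing the two sides of the arrow gives the changes in bonding. Two bonds form and one breaks. C3-C1 forms, joining the terminal allyl carbon to the carbonyl carbon. B8-O4 forms, joining the carbonyl oxygen to boron. C2-B8 breaks. Within the chain, C6-C2 rises to a double bond and C3-C6 drops to a single bond, while O4-C1 drops to a single bond as well. The allyl chain is therefore attached through its other end in the product `[CH2:2]=[CH:6][CH2:3][CH2:1][O:4][B:8]1OCCO1`: boron now carries O4, and the atoms run O4, C1, C3, C6, C2 in a row, with the double bond at the far end between C6 and C2. The five-membered ring on boron is the same on both sides of the arrow.

What remains is the height of the barrier at this saddle point.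

No structure was relaxed in a solvent: each number there rests on single points at the gas-phase geometries and is set against the gas phase; energies are electronic, at B3LYP-D3(BJ)/def2-SVP, the barrier counted from the complex of the two partners; 0.5 kcal/mol or less counts as about the same. The calculation finds a barrier of 12.4 kcal/mol in the gas phase for this step. The conductor-like model lowers the barrier by 1.7 kcal/mol in acetonitrile and lowers it by 0.9 kcal/mol in toluene. SMD lowers the barrier by 1.7 kcal/mol in acetonitrile and lowers it by 0.8 kcal/mol in toluene. Which of the two continuum models is used, the conductor-like one or SMD, moves the barrier by no more than 0.5 kcal/mol for either solvent. By charge is meant the IAO charge. The labelled atoms are boron B8, the carbonyl oxygen O4, the carbonyl carbon C1 and the allyl carbons C2, C6 and C3, and at them C3-C1 and B8-O4 form, C2-B8 breaks, C6-C2 rises to a double bond, and C3-C6 and O4-C1 each drop to a single bond. At the transition state the labelled atoms bear 0.26 e less charge, signs aside, than at the reactant end of the path. In every 100 steps computed alike whose labelled atoms bear over 0.10 e less charge, signs aside, at the transition state, acetonitrile in the conductor-like model lowers the barrier in 31, raises it in 33 and leaves it about the same in 36: this step belongs to the 31 with the lower barrier; in SMD acetonitrile lowers this step's barrier.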